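One bond has to be made and one broken in `C[C:6]#[N+:7][N-:2][C:10](c1ccccc1F)=[C:1](C)[CH3:9]>>C/[CH:6]=[N:7]/[N:2]=[C:10](/c1ccccc1F)[C:1](C)=[CH2:9]`: H9-C6 forms and H9-C9 breaks. The atom H9 starts on C9, a methyl carbon attached to C1, and ends on C6, the carbon at the other end of the chain C9, C1, C10, N2, N7, C6. C1 also bears a second methyl group, C10 an ortho-fluorophenyl group and C6 a methyl group of its own. The reactant carries a formal positive charge on N7 and a formal negative charge on N2; the product carries neither. Along the chain the drawing rearranges as well: C9-C1 rises to a double bond, C1-C10 drops to a single bond and C10-N2 rises to a double bond. N7-C6 is drawn triple on the left and double on the right. The step drawn here, read from left to right, is a [1,6] shift of hydrogen from a methyl group, cis to the dipole on the far carbon of the vinyl group, to the nitrile carbon of an N-vinyl nitrile imine, giving an azine. This shift is one of two rival steps of this nitrile imine, and this calculation does not show it to beat the other, ring closure to a 4H-pyrazole.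

The saddle point for this shift and the minima on both sides were optimised at B3LYP-D3(BJ)/def2-SVP in the gas phase, and every other level below is a single point on those structures. How high does the saddle point stand above the reactant, and what reaction energy goes with it? How far do those two numbers differ from one level to the next? Energies are given in electronic energy at B3LYP-D3(BJ)/def2-SVP in the gas phase and a barrier is counted from the reactant at its lowest located minimum, unless something else is named. The optimised structures yield a barrier of 22.8 kcal/mol in electronic energy above the reactant at its lowest located minimum at B3LYP-D3(BJ)/def2-SVP in the gas phase. For the step from left to right they yield a reaction energy of -18.8 kcal/mol in electronic energy between the reactant and the product, each at its lowest located minimum at B3LYP-D3(BJ)/def2-SVP in the gas phase.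

What does a change of basis set alone do to these numbers? The first single point keeps the functional of the optimisation, and it comes to a barrier of 23.8 kcal/mol in electronic energy above the reactant at its lowest located minimum at B3LYP-D3(BJ)/def2-TZVP//B3LYP-D3(BJ)/def2-SVP in the gas phase. The same single point assigns the step a reaction energy of -20.1 kcal/mol in electronic energy between the reactant and the product, each at its lowest located minimum at B3LYP-D3(BJ)/def2-TZVP//B3LYP-D3(BJ)/def2-SVP in the gas phase.

What do the numbers become when functional and basis set both change? The next level brings a barrier of 24.1 kcal/mol in electronic energy above the reactant at its lowest located minimum at M06-2X/6-31G(d)//B3LYP-D3(BJ)/def2-SVP in the gas phase. For the reaction it gives a reaction energy of -23.2 kcal/mol in electronic energy between the reactant and the product, each at its lowest located minimum at M06-2X/6-31G(d)//B3LYP-D3(BJ)/def2-SVP in the gas phase. In electronic energy in the gas phase, the change from B3LYP-D3(BJ)/def2-SVP to M06-2X/6-31G(d)//B3LYP-D3(BJ)/def2-SVP raises the barrier, counted from the reactant at its lowest located minimum, by 1.3 kcal/mol.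

Two levels remain, each with a functional and a basis set of its own. One of them assigns the saddle point a barrier of 24.4 kcal/mol in electronic energy above the reactant at its lowest located minimum at ωB97X-D/6-311+G(d,p)//B3LYP-D3(BJ)/def2-SVP in the gas phase. Beside it stands a reaction energy of -23.8 kcal/mol in electronic energy between the reactant and the product, each at its lowest located minimum at ωB97X-D/6-311+G(d,p)//B3LYP-D3(BJ)/def2-SVP in the gas phase. In electronic energy in the gas phase, the change from B3LYP-D3(BJ)/def2-SVP to ωB97X-D/6-311+G(d,p)//B3LYP-D3(BJ)/def2-SVP raises the barrier, counted from the reactant at its lowest located minimum, by 1.6 kcal/mol. The remaining single point gives a barrier of 25.1 kcal/mol in electronic energy above the reactant at its lowest located minimum at ωB97M-V/def2-TZVP//B3LYP-D3(BJ)/def2-SVP in the gas phase. Its counterpart for the whole step is a reaction energy of -25.6 kcal/mol in electronic energy between the reactant and the product, each at its lowest located minimum at ωB97M-V/def2-TZVP//B3LYP-D3(BJ)/def2-SVP in the gas phase. In electronic energy in the gas phase, the change from B3LYP-D3(BJ)/def2-SVP to ωB97M-V/def2-TZVP//B3LYP-D3(BJ)/def2-SVP raises the barrier, counted from the reactant at its lowest located minimum, by 2.3 kcal/mol.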